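Let's begin with what you can read off the drawings. Take the six-membered ring `C[c:3]1[n:7][cH:6][cH:10][n:5][n:8]1`. Where does its one substituent sit? C3 carries a methyl group and stands between two nitrogens, N7 and N8. Go round the ring from C3 through N7 and C6 and you reach C10; go the other way through N8 and N5 and you reach C10 again. So C3 and C10 are linked by two paths of two atoms each, and C10 carries only a hydrogen.

Now the partner, `C[C:1](C(F)(F)F)=[CH2:11]`. Its double bond joins C1 and C11. C1 carries a methyl group and a trifluoromethyl group, and C11 is a methylene end with two hydrogens.

Here is the whole step: `C[c:3]1[n:7][cH:6][cH:10][n:5][n:8]1.C[C:1](C(F)(F)F)=[CH2:11]>>C[C@@:3]12[N:7]=[CH:6][C@@H:10]([N:5]=[N:8]1)[C@:1](C)(C(F)(F)F)[CH2:11]2`. Which atoms find new partners? In the product C3 is bonded to C11 and C10 is bonded to C1, so two bonds form, C3-C11 and C10-C1. You can see the pairing: the ring carbon with the methyl group meets the methylene end, and the ring carbon with the hydrogen meets the carbon with two substituents.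

What becomes of the ring? C3 and C10 each carry four single bonds in the product, and they are now bridgeheads. Three bridges of two atoms run between them: N8-N5, N7-C6 and C11-C1. N8-N5 rises to a double bond, N7-C6 rises to a double bond, and C11-C1 drops to a single bond. Does any bond break outright? As drawn, none does: two molecules become one, and every atom stays in the product.

No structure was relaxed in a solvent: each number there rests on single points at the gas-phase geometries and is set against the gas phase; energies are electronic, at B3LYP-D3(BJ)/def2-SVP, the barrier counted from the complex of the two partners; 0.5 kcal/mol or less counts as about the same.

For this step the calculation finds a barrier of 24.8 kcal/mol in the gas phase.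

In the conductor-like model acetonitrile lowers the barrier by 0.3 kcal/mol and toluene lowers it by 0.2 kcal/mol: both count as about the same as in the gas phase.

In SMD acetonitrile raises the barrier by 0.3 kcal/mol and toluene raises it by 0.8 kcal/mol: the first counts as about the same as in the gas phase.

Between the conductor-like model and SMD the barrier differs most for toluene: by 1.0 kcal/mol, SMD's being the higher.

Charges are IAO charges.

The labelled atoms are C3, N7, C6, C10, N5 and N8 of the ring and C1 and C11 of the partner; at them C3-C11 and C10-C1 form, N8-N5 and N7-C6 rise to double bonds, and C3-N8, C3-N7, N5-C10, C6-C10 and C11-C1 drop to single bonds.

The labelled atoms bear about as much charge, whatever its sign, at the transition state as at the reactant end of the path.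

Of every 100 steps computed alike whose labelled atoms bear about as much charge, signs aside, at the transition state, acetonitrile in the conductor-like model lowers the barrier in 48, leaves it about the same in 35 and raises it in 17: this step is one of the 35 with about the same barrier; in SMD acetonitrile leaves this step's barrier about the same.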